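`C1CC1[N+:1](=[CH2:3])[O-:7].FC(F)(F)OC[C:8]#[CH:2]>>FC(F)(F)OC[C:8]1=[CH:2][O:7][N:1](C2CC2)[CH2:3]1`

`CC[N+:1](=[CH2:3])[O-:7].FC(F)(F)OC[C:8]#[CH:2]>>CC[N:1]1[CH2:3][C:8](COC(F)(F)F)=[CH:2][O:7]1`

Read from left to right, both reactions drawn here are of one class: each is a 1,3-dipolar cycloaddition of a nitrone to an alkyne.

What stays the same in both reactions is the alkyne, the nitrone skeleton and the set of bond changes. The alkyne carries hydrogen on its terminal carbon C2, and on C8 a methylene group linked through oxygen to a trifluoromethyl group. The nitrone has a double bond C3-N1 ending in the methylene carbon C3, with a positive formal charge on N1 and a negative one on O7, which is bonded to N1. Two bonds form: C3-C8 and O7-C2. C3-N1 drops to a single bond and C8-C2 drops to a double bond, and no pair of bonded atoms comes apart. The one group that is changed sits on N1: a cyclopropyl ring, attached through one ring carbon, in the cyclopropyl member, and an ethyl group, attached through its methylene carbon, in the ethyl member. N1 gains no new bond itself; it stands next to C3 and O7, the two nitrone atoms that do, and it is one end of C3-N1. Each product is a neutral five-membered ring of O7, N1, C3, C8 and C2, with the double bond C8-C2, the side chain on C8, and the cyclopropyl or ethyl group on N1.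

A gap is called only where it is larger than 1.0 kcal/mol; the kind of energy and the medium stay the same throughout: electronic energy, in the gas phase; the zero of both barriers is the separated molecules; the energies at both levels rest on the geometries optimised at B3LYP-D3(BJ)/def2-SVP.

At B3LYP-D3(BJ)/def2-SVP the calculation gives 7.5 kcal/mol for the cyclopropyl member and 3.6 kcal/mol for the ethyl member: the two lie 3.9 kcal/mol apart, and the ethyl member has the lower barrier.

At B3LYP-D3(BJ)/def2-TZVP the barrier is 11.6 kcal/mol for the cyclopropyl member and 9.3 kcal/mol for the ethyl member; the gap is 2.3 kcal/mol, and the lower barrier is the ethyl member's.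

The change from B3LYP-D3(BJ)/def2-SVP to B3LYP-D3(BJ)/def2-TZVP moves the cyclopropyl member's barrier by +4.1 kcal/mol and the ethyl member's by +5.7 kcal/mol; taken as the ethyl member's barrier less the cyclopropyl member's, the gap is -3.9 kcal/mol at B3LYP-D3(BJ)/def2-SVP and -2.3 kcal/mol at B3LYP-D3(BJ)/def2-TZVP, a move of 1.6 kcal/mol.

Taking the counted pairs of the class together, 438 pairs of 420 reactions, a gap moves by 0.4 kcal/mol in the median where a barrier moves by 4.9 kcal/mol (sizes alone), and by 0.8 kcal/mol or less in eight pairs of ten; of the 285 pairs whose gap is called at B3LYP-D3(BJ)/def2-SVP, the order at B3LYP-D3(BJ)/def2-TZVP is the same in 253, the reverse in none and too close to call in 32; this pair is one of those counted.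

For a further pair of this class, the gap at B3LYP-D3(BJ)/def2-SVP stands for the gap at B3LYP-D3(BJ)/def2-TZVP, give or take 0.8 kcal/mol in eight cases of ten; a barrier by itself moves by 4.9 kcal/mol in the median, at least twice as far as a gap (0.4 kcal/mol); these numbers are on the change of level alone, not on how true either level is.

For this pair the gap's move is 1.6 kcal/mol: beyond the 0.8 kcal/mol that covers eight cases of ten; the ethyl member has the lower barrier at B3LYP-D3(BJ)/def2-SVP and at B3LYP-D3(BJ)/def2-TZVP alike: the order holds.

How often such an estimate holds was counted on some computed cases of the class; for further cases it may hold less often.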